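I begin with the reaction as drawn: `C[CH:2]([OH:3])[CH:1](N)[C:6](=O)O>>C/[CH:2]=[CH:1]/N.O=[C:6](O)[OH:3]`.

The forecaster thought of this as a one-shot fragmentation. I check that against the drawing. C1 carries the amino group and the carboxyl carbon C6. C2 carries the methyl group and the hydroxyl oxygen O3. C1 and C2 are joined. Now I write down what the labels force. C1-C6 breaks. C2-O3 breaks. C6-O3 forms. C1-C2 rises to a double bond. The amino group stays on C1, and the methyl group stays on C2. C6 carries two oxygens on the left and three on the right. The right side holds two separate molecules. The reacting atoms C1, C2, O3 and C6 form a ring of four atoms at the transition state. That much is settled.

The forecaster reasoned that a four-center process of this kind should be intrinsically costly. It thought the orbitals could not overlap well around so small a ring. It also thought the developing charges would be only partly compensated. The forecaster concluded that the four-center constraint should set the size of the barrier. It judged the driving force toward the products to be modest. It concluded that the transition state should sit roughly midway along the path. It expected the breaking and forming bonds to be substantially stretched there. The forecaster expected C2-O3 to be clearly stretched. It expected C6-O3 to be partly formed. It reasoned that C6-O3 should be a bit shorter than C2-O3 because the carbonyl carbon should be a good acceptor.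

That leaves me four things to settle: two lengths, the position of the saddle point and the height of the barrier. I go bond by bond.

The calculation locates a saddle point with a single imaginary frequency of 631i cm-1. I take the oxygen on C2. The optimised structures have a C2-O3 distance of 1.42 Å at the reactant end of the path and a C2-O3 distance of 2.01 Å at the transition state. The forecast of 1.95 Å for C2-O3 is 0.06 Å shorter than the calculated value and counts as a hit.

Now I take the new bond at the same oxygen. Its computed distances are a C6-O3 distance of 1.34 Å at the product end of the path and a C6-O3 distance of 1.56 Å at the transition state. The forecast of 1.85 Å for C6-O3 is 0.29 Å longer than the calculated value.

One breaking bond is still open. Here I read a C1-C6 distance of 1.53 Å at the reactant end of the path and a C1-C6 distance of 1.74 Å at the transition state.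

Distances alone leave a question open: how far has each bond come? I need a measure for that, and by bond order is meant the Wiberg bond order in the IAO basis, by charge the IAO charge, at B3LYP-D3(BJ)/def2-SVP. The saddle point carries a bond order of 0.68 for C6-O3 at the transition state. The two breaking bonds carry a bond order of 0.61 for C1-C6 and a bond order of 0.33 for C2-O3. The bond between the two backbone carbons carries a bond order of 1.20 for C1-C2.

I convert these into progress, one bond at a time. C6-O3 has covered 63% of the way to its product bond order. C1-C6 has covered 35% of the way to its product bond order. C2-O3 has covered 66% of the way to its product bond order. On average the three forming and breaking bonds stand at 55% of their change in bond order.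

Where on the path does the saddle point stand? The blind forecast that the transition state would be central holds: the saddle point is central. Next I want the sequence. Along the path the bonds change in one stage. Along the path C6-O3 and C2-O3 change together. Also, along the path C6-O3 changes before C1-C6.

I look at the motion itself. C1-C6 makes up 40% of the stretching of the three forming and breaking bonds in the imaginary mode. C2-O3 makes up 39% of the stretching of the three forming and breaking bonds in the imaginary mode. C6-O3 makes up 21% of the stretching of the three forming and breaking bonds in the imaginary mode.

One question remains: how high is the climb? For all the energies, barriers are counted from the minimum at the reactant end of the path; unless something else is named they are given in electronic energy, in the gas phase, at M06-2X/def2-TZVP//B3LYP-D3(BJ)/def2-SVP. The balance of the step comes out as a 4.2 kcal/mol reaction energy in electronic energy between the minima at the two ends of the path at M06-2X/def2-TZVP//B3LYP-D3(BJ)/def2-SVP in the gas phase. The step is uphill between these minima, so the forecaster's guess of a modest driving force toward the products does not hold at this level. Now the climb itself. Keeping the structures of the saddle point and of the minima on both sides as B3LYP-D3(BJ)/def2-SVP gave them, the barrier in electronic energy above the minimum at the reactant end of the path in the gas phase is 64.5 kcal/mol at B3LYP-D3(BJ)/def2-SVP, 66.7 kcal/mol at ωB97M-V/def2-TZVP and 69.2 kcal/mol at M06-2X/def2-TZVP. The blind forecast of 58.0 kcal/mol for the barrier in electronic energy above the minimum at the reactant end of the path at M06-2X/def2-TZVP//B3LYP-D3(BJ)/def2-SVP in the gas phase lies 11.2 kcal/mol under the calculated value.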